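`C[C-:7](O)/[NH+:1]=[CH:8]\N.[CH4:4]`

As drawn, C7 carries a methyl group and a hydroxyl group, and C8 carries an amino group and one hydrogen, with N1 between them: `C[C-:7](O)/[NH+:1]=[CH:8]\N.[CH4:4]>>C[CH:7](O)[NH:1][CH:8](N)[CH3:4]`. A carbon-carbon bond forms, a carbon-hydrogen bond forms, a carbon-hydrogen bond breaks and a carbon-nitrogen double bond becomes a single bond: this pattern the step shares with the other members of its class, steps that start from two molecules, all from a public data set, all recomputed alike. In the steps of one class the same bonds change and the same ones share an atom; the members have at most 9 non-hydrogen atoms. The first molecule, `C[C-:7](O)/[NH+:1]=[CH:8]\N`, is an open chain of six non-hydrogen atoms with two formal charges on neighbouring atoms: minus on C7, plus on N1, which also bears one hydrogen and a double bond to C8. The second molecule, `[CH4:4]`, is methane, with C4 as its carbon and H4 as one of its four hydrogens. The C4-H4 bond breaks, and each of its two atoms finds a new partner in the chain. The C8-C4 bond forms at the carbon that holds the amino group, and the C7-H4 bond forms at the carbon that holds the formal minus charge. C8-N1 drops to a single bond. In the product, `[CH3:4][CH:8](N)[NH:1][CH:7](C)O`, C7 bears the former H4, C8 bears C4 as a methyl group, and N1 joins the two by single bonds, with both formal charges gone. The geometries come from B3LYP-D3(BJ)/def2-SVP; the barriers, electronic energies in the gas phase, count from the separated molecules. Between B3LYP/def2-SVP and B3LYP-D3(BJ)/def2-SVP this step's barrier moves by -4.5 kcal/mol: from 27.8 kcal/mol to 23.3 kcal/mol. In its class, 54 steps computed alike, the same change comes to -5.5 kcal/mol in the median and to between -7.0 kcal/mol and -4.3 kcal/mol in eight of ten: this step lies inside that span. Take the barrier at B3LYP/def2-SVP of a next step computed alike and add the median of its class; the barrier at B3LYP-D3(BJ)/def2-SVP should lie within 1.5 kcal/mol of that: the sum lay that near in eight of ten or more of the steps counted. For this step the sum of 27.8 kcal/mol and the median is 22.3 kcal/mol; the barrier at B3LYP-D3(BJ)/def2-SVP is 23.3 kcal/mol, 1.0 kcal/mol away, within the allowance; without the median the distance is 4.5 kcal/mol. This step belongs to the 54 steps counted.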